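Let us start with what the drawing gives us. The diene is `N#C[C:3]1=[CH:5]C[CH:7]=[CH:2]1`, a five-membered ring with one methylene carbon and a cyano group on C3. C3 is an inner carbon of the diene; its neighbours are the terminus C5 and the other inner carbon C2, and beyond C2 sits the second terminus, C7. The partner is `N#C[C:8]#[CH:4]`, an alkyne with a cyano group on C8 and a hydrogen on C4.

Now the fork. The reacting atoms are the same six in both paths, and what differs is the way the alkyne is turned. On path 2, written out as `N#C[C:3]1=[CH:5]C[CH:7]=[CH:2]1.N#C[C:8]#[CH:4]>>N#C[C:3]1=[CH:2][C@H:7]2C[C@@H:5]1[C:8](C#N)=[CH:4]2`, C5-C8 forms and C7-C4 forms, and we end at `N#C[C:8]1=[CH:4][C@H:7]2[CH:2]=[C:3](C#N)[C@@H:5]1C2`, where only the bridgehead C5 separates the two cyano-bearing carbons. On path 1, C5-C4 forms and C7-C8 forms, and the product is `N#C[C:3]1=[CH:2][C@@H:7]2C[C@H:5]1[CH:4]=[C:8]2C#N`, with the cyano groups across the new ring from one another. In either case C3-C2 rises to a double bond, C3-C5 and C2-C7 drop to single bonds, and the alkyne bond drops to a double bond.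

What would one say from the drawing alone? The forecaster reasoned that C4 should be the electrophilic end of the alkyne, so that the bond to C4 would run ahead of the other. The forecaster argued that an attack of C4 on C5 would spread positive character over C3, C2 and C7, with the cyano group on a charged carbon. It reasoned that an attack of C4 on C7 would instead put the cyano group on the central carbon of the charged array, where it should do less harm. The forecaster thought that the closeness of the two cyano groups would carry only a mild penalty. The forecaster expected that path 2 would have the lower barrier by a small margin.

Before we write any energy on the board, our convention: the level is ωB97M-V/def2-TZVP//B3LYP-D3(BJ)/def2-SVP in the gas phase and the energies are given in electronic energy, unless something else is named; a barrier is counted from the separated molecules. On the two barriers, the blind forecast that path 2 would have the lower barrier does not hold: the barrier in electronic energy above the separated molecules at ωB97M-V/def2-TZVP//B3LYP-D3(BJ)/def2-SVP in the gas phase on path 2, 17.8 kcal/mol, and that on path 1, 17.5 kcal/mol, are about the same. Put as a gap, the barrier in electronic energy above the separated molecules at ωB97M-V/def2-TZVP//B3LYP-D3(BJ)/def2-SVP in the gas phase of path 1 and that of path 2 lie 0.3 kcal/mol apart, which counts as about the same. Path 1 and path 2 lie too close to name a winner.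

Let us look at the product side next. There, the reaction energy in electronic energy between the separate, relaxed molecules of the two sides at ωB97M-V/def2-TZVP//B3LYP-D3(BJ)/def2-SVP in the gas phase on path 2, -39.2 kcal/mol, and that on path 1, -39.7 kcal/mol, are about the same.

Then we ask what the two saddle points look like, each with its ring of six reacting atoms. One definition is needed here: by bond order is meant the Wiberg bond order in the IAO basis, by charge the IAO charge, at B3LYP-D3(BJ)/def2-SVP. As for the position along the way, the transition state is early in both paths. A good deal is shared, for the two paths are about the same in the mean share of their change in bond order that the two forming bonds have made, the charge on C5 and the charge on C7, all at the transition state. What sets them apart is how evenly the bond changes go, where the synchronicity at the transition state of path 1, 0.61, is smaller than that at the transition state of path 2, 0.80. Within the saddle point with the C5-C4 pairing, at the transition state of path 1, C7-C8 is less advanced than C5-C4. On the alkyne carbons the calculation finds C8 with a charge of -0.09 e at the transition state of path 2 and C4 with a charge of -0.14 e. The other orientation shows C4 with a charge of -0.14 e at the transition state of path 1 and C8 with a charge of -0.08 e.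

One last line for the board, the barriers at the level of the geometries themselves: the barrier in electronic energy above the separated molecules at B3LYP-D3(BJ)/def2-SVP in the gas phase on path 2, 12.7 kcal/mol, is higher than that on path 1, 10.8 kcal/mol.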